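Let us put on the board what the forecaster could see, and what it could not. It had the two drawings, `[H]/N=[C:6](N)/[C:7](=N\[H])[CH:8]=[CH2:9]` and `[H]/N=[C:6](\N)[CH2:9][CH:8]=[C:7]=N`, the list of bonds that change, and the name of the method. It had no energy, no distance and no bond order.

What do the drawings themselves say? In the reactant C6 carries an amino group and an imino group and is bonded to C7. C7 is an imine carbon and bears the vinyl group made of C8 and C9. In the product C6 is bonded to C9, which is now a methylene carbon, and C7 stands between C8 and its nitrogen with a double bond to each. So C6-C7 breaks and C6-C9 forms. C7-C8 rises to a double bond, and C8-C9 drops to a single bond. The reacting atoms C6, C7, C8 and C9 make a ring of four at the saddle point.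

Now the forecaster's line of thought. The forecaster pictured C6 bridging C7 and C9 with two stretched, partial bonds. It reasoned that a carbon group shifting within a four-membered array would be poorly aligned and costly. It thought that the amino and imino groups on C6 could give the bridging carbon some support, but that they would not remove the basic cost. On the position, the forecaster argued that cumulated double bonds should be worth less than conjugated ones, so that the product should lie above the reactant. From that it expected a late transition state, in which the forming bond would be the shorter of the two.

We turn to the calculation, and we begin with geometry. At the saddle point the calculation gives C6-C9 at 2.16 Å and C6-C7 at 2.08 Å at the transition state. Before we speak of bond orders we fix the terms: the bond orders are of Wiberg's kind, in the IAO basis and the charges are IAO charges, at B3LYP-D3(BJ)/def2-SVP on the data set's geometries. The two ring bonds to C6 show a C6-C9 bond order of 0.41 at the transition state and a C6-C7 bond order of 0.40. The other two ring bonds show a C7-C8 bond order of 1.48 and a C8-C9 bond order of 1.36. On how far each has come: C6-C9 has made 42% of its change in bond order, and C6-C7 has made 58% of its change in bond order. For the pair as a whole, on average the two forming and breaking bonds stand at 50% of their change in bond order.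

For the energies we need a convention: barriers are counted from the reactant as the data set optimised it on its own; unless something else is named they are given in electronic energy, in the gas phase, at B3LYP-D3/TZVP. The RGD1 data set reports no path followed from this saddle point at a DFT level; it assigned the saddle point to this reaction with a trained classifier; the energies, at B3LYP-D3/TZVP, are the set's own, and the bond orders and charges are ours, at B3LYP-D3(BJ)/def2-SVP on the set's geometries. For the forward direction the calculation gives a barrier of 83.3 kcal/mol in electronic energy at B3LYP-D3/TZVP in the gas phase (above the reactant as the data set optimised it on its own). Between the two sides it gives a reaction energy of 4.1 kcal/mol in electronic energy at B3LYP-D3/TZVP in the gas phase (between the molecules of the two sides, each as the data set optimised it on its own). For the way back it gives a reverse barrier of 79.3 kcal/mol in electronic energy at B3LYP-D3/TZVP in the gas phase (above the product as the data set optimised it on its own).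

Then the verdicts, item by item. On the forming bond: the blind forecast of 2.15 Å for C6-C9 at the transition state came out 0.01 Å too short, which counts as a hit. On the breaking bond: the forecast of 2.25 Å for C6-C7 came out 0.17 Å too long. On the position of the saddle point: the blind forecast that the transition state would be late does not hold: this is a central transition state. On the barrier: the blind forecast of 50.0 kcal/mol for the barrier in electronic energy at B3LYP-D3/TZVP in the gas phase (above the reactant as the data set optimised it on its own) came out 33.3 kcal/mol too low.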